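`Clc1ccc([CH2:6]/[CH:9]=[CH:11]\[CH:10]=[CH:5]/[CH:8]=[CH2:1])cc1>>Clc1ccc(/[CH:6]=[CH:9]/[CH:11]=[CH:10]\[CH:5]=[CH:8]/[CH3:1])cc1`

`NC(=O)[CH2:6]/[CH:9]=[CH:11]\[CH:10]=[CH:5]/[CH:8]=[CH2:1]>>NC(=O)/[CH:6]=[CH:9]/[CH:11]=[CH:10]\[CH:5]=[CH:8]/[CH3:1]`

Taken from left to right as drawn, the one reaction is a [1,7]-sigmatropic hydrogen shift and so is the other.

The 4-chlorophenyl member and the carbamoyl member share one open chain of seven carbon atoms, running C6, C9, C11, C10, C5, C8, C1, and each label stands for the same chain position in both. The left-hand side of each reaction is an open-chain triene with a saturated carbon, C6, at one end, bearing H6, a second hydrogen and the varied group, and a methylene end at C1. The right-hand side is again an open-chain triene, now with a methyl end at C1, which bears the former H6, and with C6 as an alkene carbon bearing one hydrogen and the varied group. The H6-C6 bond is lost and the H6-C1 bond forms. C6-C9, C11-C10 and C5-C8 each rise to a double bond; C9-C11, C10-C5 and C8-C1 each drop to a single bond. The one group changed is the substituent on C6: a 4-chlorophenyl group in the 4-chlorophenyl member, a carbamoyl group in the carbamoyl member. On both sides of both reactions this group is bonded directly to C6, an atom whose bonds change, through a ring carbon in the 4-chlorophenyl member and through the carbonyl carbon in the carbamoyl member.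

Lower means more negative or less positive, and a lower member is named only where the two differ by more than 1.0 kcal/mol; a reaction energy is, for both members, the difference between the reactant and the product, each at its lowest located minimum, left-hand side subtracted from right-hand side; neither the kind of energy nor the medium changes: each number is an electronic reaction energy in the gas phase; at neither level is a structure relaxed again: reactants and products stand as optimised at B3LYP-D3(BJ)/def2-SVP.

The reaction energies at B3LYP/def2-SVP are -8.8 kcal/mol (the 4-chlorophenyl member) and -6.4 kcal/mol (the carbamoyl member); the difference comes to 2.4 kcal/mol, and the lower value belongs to the 4-chlorophenyl member.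

At B3LYP-D3(BJ)/def2-SVP the 4-chlorophenyl member shows a reaction energy of -7.8 kcal/mol, the carbamoyl member one of -5.1 kcal/mol; the difference comes to 2.7 kcal/mol, and the lower value belongs to the 4-chlorophenyl member.

Run the carbamoyl member's reaction forwards and the 4-chlorophenyl member's backwards, on paper: the energy of that exchange is the carbamoyl member's reaction energy less the 4-chlorophenyl member's.

On going from B3LYP/def2-SVP to B3LYP-D3(BJ)/def2-SVP the reaction energy of the 4-chlorophenyl member shifts by +1.0 kcal/mol, the one of the carbamoyl member by +1.3 kcal/mol; the difference between the two changes by 0.3 kcal/mol, from +2.4 kcal/mol to +2.7 kcal/mol.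

The count for this class covers 164 pairs built from 66 reactions: one reaction energy shifts by 1.1 kcal/mol and a pair's difference by 0.3 kcal/mol (median sizes); in eight pairs out of ten the difference changes by 0.7 kcal/mol at most; 92 pairs can be ranked at B3LYP/def2-SVP, and at B3LYP-D3(BJ)/def2-SVP the ranking is unchanged in 82, reversed in none and lost, as too close, in 10; this pair is part of that count.

In the case of one more pair from this class, no correction is applied: the difference at B3LYP/def2-SVP is taken over at B3LYP-D3(BJ)/def2-SVP, and eight times out of ten that misses by 0.7 kcal/mol or less; the ranking is kept in 82 of 92 ranked pairs; single reaction energies are shifted at least twice as much, 1.1 kcal/mol against 0.3 kcal/mol in the median; what is measured is the change of level, not the error of either level.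

This pair: a change of 0.3 kcal/mol in the difference, within the 0.7 kcal/mol that covers eight pairs in ten; and the 4-chlorophenyl member keeps the lower reaction energy from B3LYP/def2-SVP to B3LYP-D3(BJ)/def2-SVP.

How often such an estimate holds was counted on some computed cases of the class; for further cases it may hold less often.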